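Trust only what the drawing shows. `COC(=O)[c:4]1[cH:6][cH:8][cH:7]oc1=O` holds a six-membered ring with one oxygen in it. Read round that ring from the ester group: C4 carries the ester group and is bonded to the ring carbonyl carbon on one side and to C6 on the other. C6 is bonded to C8, C8 to C7, and C7 to the ring oxygen, which closes the ring through the carbonyl carbon. Each of C6, C8 and C7 carries one hydrogen and no other substituent. `C=CC[CH:9]=[CH2:3]` has two terminal double bonds, kept apart by one methylene group. One of them reacts: C3 is its methylene end, and C9 is the carbon that carries the allyl group.

The step as drawn is `COC(=O)[c:4]1c(=O)o[cH:7][cH:8][cH:6]1.C=CC[CH:9]=[CH2:3]>>C=CC[C@@H:9]1[C@@H:7]2OC(=O)[C@@:4](C(=O)OC)([CH:6]=[CH:8]2)[CH2:3]1`. As drawn, from left to right, this step is a Diels-Alder reaction of a 2-pyrone with an alkene. Two bonds form, C4-C3 and C7-C9, so the methylene end goes to the carbon with the ester group, and C9 goes to the carbon next to the ring oxygen. C3-C9 drops to a single bond, as do C4-C6 and C8-C7, while C6-C8 rises to a double bond. In `C=CC[C@H:9]1[CH2:3][C@:4]2(C(=O)OC)[CH:6]=[CH:8][C@H:7]1OC2=O` the atoms C4 and C7 are therefore joined by three bridges: C6 with C8, C3 with C9, and the carbonyl carbon with the ring oxygen. The ester group stays on C4, and the allyl group stays on C9.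

Distances and energies have to come from the calculation. By convention, barriers are counted from the complex of the two partners; unless something else is named they are given in electronic energy, in the gas phase, at B3LYP-D3(BJ)/def2-SVP. Likewise, bond orders are Wiberg bond orders in the IAO basis.

What separates C4 from C3, and C7 from C9, partway up the path? At 27% of the stretch of the path in which the bonds change the electronic energy at B3LYP-D3(BJ)/def2-SVP in the gas phase is 17.8 kcal/mol above the complex of the two partners, with C4-C3 at 2.46 Å (bond order 0.15), C7-C9 at 2.38 Å (0.17). Where does the transition state lie? The transition state lies at 47% of the stretch of the path in which the bonds change. Judged by how far the bond changes have come, the transition state is early. How high is that saddle? The calculation gives a barrier in electronic energy above the complex of the two partners at B3LYP-D3(BJ)/def2-SVP in the gas phase that comes to 21.7 kcal/mol. Beside it stands a barrier in electronic energy above the complex of the two partners at ωB97M-V/def2-TZVP//B3LYP-D3(BJ)/def2-SVP in the gas phase that comes to 24.4 kcal/mol. The path runs in one stage.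

What do C4-C3 and C7-C9 measure beyond the transition state? At 96% of the stretch of the path in which the bonds change the electronic energy at B3LYP-D3(BJ)/def2-SVP in the gas phase is 9.0 kcal/mol below the complex of the two partners, with C4-C3 at 1.78 Å (bond order 0.85), C7-C9 at 1.62 Å (0.93). The point at 96% of that stretch is not the path's end: its energy stands 12.2 kcal/mol above the minimum at the product end of the path. The whole step carries a reaction energy in electronic energy between the minima at the two ends of the path at B3LYP-D3(BJ)/def2-SVP in the gas phase that comes to -21.2 kcal/mol. B3LYP-D3(BJ)/def2-SVP puts this step's reaction energy too high: on the same geometries ωB97M-V/def2-TZVP gives -28.3 kcal/mol.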